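In `CC[CH:9]=[N+:4]=[N-:3].FC(F)(F)[C:2]#[CH:6]>>CC[C@H:9]1[N:4]=[N:3][CH:6]=[C:2]1C(F)(F)F`, an ethyl group and a hydrogen sit on C9, a trifluoromethyl group sits on C2, and a hydrogen sits on C6. The step drawn here, read from left to right, is a 1,3-dipolar cycloaddition of a diazo compound to an alkyne. The diazo compound `CC[CH:9]=[N+:4]=[N-:3]` is drawn with a chain of three atoms, C9, N4 and N3, joined by two double bonds, with a formal positive charge on N4 and a formal negative charge on N3. The alkyne `[CH:6]#[C:2]C(F)(F)F` has its triple bond between C2 and C6, and C6 is the terminal carbon. Two bonds form: C9-C2 joins the diazo carbon to the carbon bearing the trifluoromethyl group, and N3-C6 joins the end nitrogen to the carbon bearing the hydrogen. C9-N4 drops to a single bond, and C2-C6 drops to a double bond. The product `CC[C@H:9]1[N:4]=[N:3][CH:6]=[C:2]1C(F)(F)F` is a five-membered ring of C9, N4, N3, C6 and C2 with no formal charges, and its ethyl and trifluoromethyl groups stand on neighbouring ring carbons. C9 carries four different groups in the product and is drawn with one configuration. Every barrier here is an electronic energy at B3LYP-D3(BJ)/def2-SVP; barriers are heights above the separated molecules; no structure was relaxed in a solvent model: each such model acts on the gas-phase geometries as they are. From the gas phase to a conductor-like polarizable continuum model of toluene this step's barrier goes from 2.6 kcal/mol to 3.3 kcal/mol: the change of medium shifts the barrier by +0.7 kcal/mol. Taking the 739 counted steps of the class together, this change of medium moves the barrier by +1.0 kcal/mol in the median; +0.1 kcal/mol to +1.7 kcal/mol covers eight of ten steps; this step belongs to those counted and lies within that span. For a further step that belongs to this class, the barrier in the conductor-like model of toluene is estimated as the one in the gas phase plus 1.0 kcal/mol, the margin being 0.9 kcal/mol, the farthest that the span runs from its median; the margin is on the shift alone, not on how true the continuum model is; at 0.9 kcal/mol the margin is over half of the median's 1.0 kcal/mol: the rule says which way the barrier shifts rather than how far. Worked through for this step, 2.6 kcal/mol plus 1.0 kcal/mol equals 3.6 kcal/mol; computed in the conductor-like model of toluene, the barrier is 3.3 kcal/mol; the two lie 0.3 kcal/mol apart, inside the margin; without the 1.0 kcal/mol of the rule the gap is 0.7 kcal/mol.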